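Which groups sit on the reacting atoms? The step as drawn is `O=[N+]([O-])c1ccc([C:3]2=[CH:4][C:8](=O)[C@H:2]2Cl)cc1>>O=[N+]([O-])c1ccc(/[C:3]([CH:4]=[C:8]=O)=[CH:2]/Cl)cc1`. On the left, C3 carries a phenyl ring with a nitro group at its para position, and C4 carries one hydrogen. C2 carries a chlorine atom and one hydrogen, and C8 carries a doubly bonded oxygen. The chlorine-bearing carbon C2 therefore has the aryl-bearing carbon C3 as one neighbour and the carbonyl carbon C8 as the other. The nitro group stands on the aryl ring, at the ring carbon opposite the one joined to C3, and it sits on no reacting atom.

What holds these groups together in the reactant? In `O=[C:8]1[CH:4]=[C:3](c2ccc([N+](=O)[O-])cc2)[C@@H:2]1Cl` the atoms C2, C3, C4 and C8 make up a four-membered ring. The ring holds a double bond between C3 and C4, and its carbonyl carbon C8 lies between C4 and C2. C2 is a stereocentre as drawn.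

The step drawn here, read from left to right, is an electrocyclic ring opening of a cyclobutenone to a vinylketene.

Which bonds change between the two structures? One bond breaks and none forms. C8-C2 breaks, and that opens the ring. C3-C2 rises to a double bond. C8-C4 rises to a double bond. C4-C3 drops to a single bond. The double bond of the ring has thus moved from between C3 and C4 to between C3 and C2, and a new double bond stands between C4 and C8.

What does the product look like? In `O=[C:8]=[CH:4]/[C:3](=[CH:2]\Cl)c1ccc([N+](=O)[O-])cc1` the same atoms form an open chain. C8 now stands at one end, with double bonds to its oxygen and to C4, and C4 still carries its one hydrogen. C3 is joined to C4, to the aryl ring and, by its double bond, to C2. C2 stands at the other end of the chain and still carries its chlorine atom and its hydrogen. The stereocentre at C2 is gone, and the new double bond at C2 is drawn with a defined configuration.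

What stays as it was? The aryl ring remains on C3, the chlorine remains on C2, and the carbon-oxygen bond at C8 is drawn double on both sides. No atom enters or leaves, so reactant and product are isomers. Both are neutral overall, and the only formal charges in either are those drawn on the nitro group, the same on both sides.

Counted from the minimum at the reactant end of the path, the energies are electronic, at B3LYP-D3(BJ)/def2-SVP in the gas phase; how far a bond has come is measured by the share made of its change in Wiberg bond order from end to end of the path. 32.3 kcal/mol up to the saddle point, -2.2 kcal/mol from end to end of the path. The saddle point has C8-C2 at 2.15 Å (bond order 0.39). At the saddle point the breaking bond has come 60% of its way; its class, 632 steps computed alike, has a median of 59%, with eight of ten from 56% to 63%: this step lies inside that span. Halved at the median of their reaction energies, -1.5 kcal/mol, these steps show a median of 58% at the saddle points of the half with the lower reaction energies and of 60% in the other half: in this class the bonds have come less far at the saddle points of the steps with the lower reaction energies; this step is of the half with the lower reaction energies. Over 87 classes computed alike the classes' saddle points lie at a median of 27% in the most downhill third of the classes, by their median reaction energies (-107.9 kcal/mol to -31.5 kcal/mol), of 39% in the middle third and of 51% in the third at the uphill end (-9.5 kcal/mol to +39.7 kcal/mol); this step's class, at -1.5 kcal/mol, stands in the last third; for related steps textbooks know this direction, the more downhill the earlier the saddle point, as the Hammond postulate. A next step of this step's class has 4 points to allow for around the class's median: eight of ten or more of its steps keep within that; less far the lower that next step's reaction energy.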